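`CC(C)[S@@:7]([CH2:8][CH:3]=[CH2:4])=[N:2]C(=O)C1CC1`

I start at sulfur. S7 carries an isopropyl group, the allyl chain through C8, and a double bond to N2. N2 carries an acyl group, and the carbonyl carbon of that group sits on a cyclopropane ring. From S7 the chain runs C8, then C3, then C4. C3 and C4 share the double bond, and C4 is the free methylene end.

Here is the step as drawn: `CC(C)[S@@:7]([CH2:8][CH:3]=[CH2:4])=[N:2]C(=O)C1CC1>>CC(C)[S:7][N:2](C(=O)C1CC1)[CH2:4][CH:3]=[CH2:8]`.

The step drawn here, read from left to right, is a [2,3] rearrangement of an allyl sulfilimine to an N-allyl sulfenamide.

I read the changes off the drawing. C4-N2 forms. C8-S7 breaks. C4-C3 drops to a single bond. C3-C8 rises to a double bond. So the allyl chain now hangs on N2 by its other end, and C8 becomes the free methylene end. S7 keeps the isopropyl group and stays joined to N2, but S7-N2 drops to a single bond.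

What should one expect from these structures? The forecaster reasoned that the step would pass through a single transition state in one smooth stage. It argued that the shift of the double bond should couple the two bonds, so C4-N2 and C8-S7 would change together. The forecaster expected a strongly exergonic reaction. It reasoned that the transition state should therefore lie early. The forecaster judged that the acyl group on N2 should have a mild net effect on the barrier.

That is what I carry onto the path. I follow it from the reactant end. Unless something else is named, an energy here is an electronic energy at B3LYP-D3(BJ)/def2-SVP in the gas phase and a barrier is counted from the minimum at the reactant end of the path. By bond order is meant the Wiberg bond order in the IAO basis, by charge the IAO charge.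

I keep my eyes on C4-N2 and C8-S7: 1% of the way along the stretch of the path in which the bonds change, the electronic energy at B3LYP-D3(BJ)/def2-SVP in the gas phase lies 6.2 kcal/mol above the minimum at the reactant end of the path; C4-N2 measures 2.77 Å (bond order 0.05), C8-S7 measures 1.96 Å (0.77).

Where does the transition state lie? 45% of the stretch of the path in which the bonds change lies before the transition state. The blind forecast that the transition state would be early does not hold: judged by how far the bond changes have come at the transition state, 44% on average (under 40% early, over 60% late), the transition state is central; the per cent of the stretch says where it lies on the way, which is another measure.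

How high is that saddle point? The climb comes out as a barrier of 23.6 kcal/mol at ωB97M-V/def2-TZVP//B3LYP-D3(BJ)/def2-SVP in the gas phase, in electronic energy, above the minimum at the reactant end of the path. Next to it stands a barrier of 13.8 kcal/mol at B3LYP-D3(BJ)/def2-SVP in the gas phase, in electronic energy, above the minimum at the reactant end of the path. The blind forecast of 19.0 kcal/mol for the barrier in electronic energy above the minimum at the reactant end of the path at B3LYP-D3(BJ)/def2-SVP in the gas phase lies 5.2 kcal/mol over the calculated value.

Do C4-N2 and C8-S7 change together or one after the other? The blind forecast that the two bonds would change together along the path does not hold: along the path C8-S7 changes before C4-N2. In numbers, C8-S7 has made half of its change by 38% of the stretch of the path in which the bonds change, and C4-N2 has made half of its change by 59% of that stretch.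

And the shape of the whole change? The blind forecast that the path would run in one stage holds: along the path the bonds change in one stage.

Now I go on along the path. I check C4-N2 and C8-S7 once more: 75% of the way along the stretch of the path in which the bonds change, the electronic energy at B3LYP-D3(BJ)/def2-SVP in the gas phase lies 5.4 kcal/mol above the minimum at the reactant end of the path; C4-N2 measures 1.76 Å (bond order 0.75), C8-S7 measures 2.72 Å (0.11).

From the point at 75% of that stretch the energy has 28.4 kcal/mol yet to fall to the minimum at the product end of the path. The calculation gives a reaction energy of -23.0 kcal/mol at B3LYP-D3(BJ)/def2-SVP in the gas phase, in electronic energy, between the minima at the two ends of the path. Oxidised sulfur needs a larger basis than def2-SVP. On the same geometries the more reliable ωB97M-V/def2-TZVP gives this step a reaction energy of -17.2 kcal/mol.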